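How close can someone who sees only the structures come to the barrier and the two changing bond lengths of this step?

Let us begin with what the forecaster could see, and what it could not. It saw the drawn step, `[c:5]1(c(NC(=O)Nc2c(CC(C)C)cccc2)cc[c:6]([cH:2]1)[N+]([O-])=O)[O:8][C:4](C)(C)[CH:9]=[CH2:1]>>[C:5]1(=[O:8])[C@@H:2]([C:6]([N+]([O-])=O)=CC=C1NC(=O)Nc1ccccc1CC(C)C)[CH2:1][CH:9]=[C:4](C)C`, along with the bonds that change, the level and the medium. What it lacked was every number of the calculation.

Read left to right, the step is the Claisen rearrangement of an allyl aryl ether.

Read the drawing with me. In the reactant, O8 links the ring carbon C5 to C4, and C4 carries two methyl groups and a vinyl group made of C9 and C1. C2 is the ring carbon next to C5 and bears a hydrogen. C6 lies next to C2 and bears the nitro group. Between the two sides, C1-C2 forms and C4-O8 breaks. In the product, C2 carries the methylene carbon C1, C1-C9 has dropped to a single bond, C9 is double-bonded to C4, and O8 is a carbonyl oxygen on C5.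

Now follow the forecaster. The forecaster reasoned that the barrier would reflect the loss of the benzene ring. It took an unsubstituted allyl aryl ether as its reference and expected that the tertiary C4 would weaken the carbon-oxygen bond. It thought that the substituents on C4 would stabilize a developing cation-like allyl fragment. The forecaster pictured a dissociative transition state with a partly cationic dimethylallyl unit and a partly phenoxide-like ring. It expected the nitro group to help that polarization. The forecaster judged that the barrier should lie below that of the unsubstituted ether. It expected C4-O8 to be stretched at the saddle point, and it expected C1-C2 to remain longer.

Now we can turn to the calculation.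

Energies and structures were computed with OrbMol v2, which is a neural network potential. Energies are gas-phase electronic energy, counted from the minimum at the start of the path.

Energy comes next. This step has a reaction energy that comes to 4.9 kcal/mol from start to end of the path. For the climb itself, the calculation returns a barrier that comes to 29.5 kcal/mol. The blind forecast of 30.0 kcal/mol for the barrier lies 0.5 kcal/mol over the calculated value. The path started from one starting conformer.

Now for the bonds at the transition state. GFN2-xTB supplied the bond orders, of Wiberg's kind. The two drawn changes appear as a bond order of 0.31 for C1-C2 at the transition state and a bond order of 0.23 for C4-O8. Within the ring, the saddle point has a bond order of 1.23 for C5-C2 and a bond order of 1.24 for C2-C6. Three further bonds show a bond order of 1.44 for O8-C5, a bond order of 1.41 for C9-C4 and a bond order of 1.50 for C1-C9.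

Lengths remain. For the breaking bond, the optimised reactant has C4-O8 at 1.47 Å at the reactant end of the path. The saddle point structure has C4-O8 measuring 2.19 Å in the transition state. The forecast of 2.35 Å for C4-O8 is 0.16 Å longer than the calculated value.

The forming bond is the last question. The product shows C1-C2 at 1.58 Å at the path's product end. The saddle point structure has C1-C2 of length 2.21 Å at the saddle, and the guess of 2.50 Å for C1-C2 is 0.29 Å longer than the calculated value. The potential stands in for ωB97M-V/def2-TZVPD. The energy of the saddle point was lowered by three tenths of a kcal/mol, a correction fitted to DFT on similar steps.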